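`C[N:7](C)[CH:3](O)[N:9](N)[OH:2]`

Carbon C3 bears a hydroxyl group, a hydrogen and the dimethylamino nitrogen N7. Its neighbour N9 bears an amino group and the hydroxyl oxygen O2. The step as drawn is `C[N:7](C)[CH:3](O)[N:9](N)[OH:2]>>C[N:7](C)[N:9](N)[CH:3](O)[OH:2]`. The dimethylamino nitrogen and the hydroxyl oxygen trade places between C3 and N9: N9-N7 forms and C3-O2 forms, while C3-N7 breaks and N9-O2 breaks. The reacting atoms C3, N7, N9 and O2 make up a ring of four atoms at the transition state.

Which of the two breaking bonds should go first? The forecaster reasoned that N9-O2 was a weak bond and that C3-N7 was a normal one. The forecaster thought that the amino group on N9 would push electron density in as O2 departed. One would expect O2 to leave N9 and slide toward C3, and N7 would then release C3 and swing onto N9. The forecaster concluded that one saddle point would carry a path running in two stages.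

How costly should such an exchange be? The forecaster reasoned that the migrating groups would have to pass through charge-separated geometries. The forecaster assumed that lone pairs on the amino and hydroxyl groups would lower that cost somewhat. The forecaster judged that the transition state would be central because the weak link would be breaking while N9-N7 would still be forming.

Now for the path itself. What follows is electronic energy at B3LYP-D3(BJ)/def2-SVP in the gas phase wherever nothing else is named, with each barrier counted from the minimum at the reactant end of the path. Throughout, by bond order is meant the Wiberg bond order in the IAO basis.

The bonds to look at are N9-O2 and C3-N7, the two that break. 26% into the stretch of the path in which the bonds change, the electronic energy at B3LYP-D3(BJ)/def2-SVP in the gas phase stands at 50.0 kcal/mol above the minimum at the reactant end of the path; N9-N7 is 2.35 Å long (bond order 0.07), C3-O2 is 2.11 Å long (0.09), C3-N7 is 1.66 Å long (0.79), N9-O2 is 2.04 Å long (0.50).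

Where does the transition state lie? The transition state comes at 41% of the stretch of the path in which the bonds change. On its position between the two ends of the path, the blind forecast that the transition state would be central holds: judged by how far the bond changes have come at the transition state, 47% on average (under 40% early, over 60% late), the transition state is central; the per cent of the stretch says where it lies on the way, which is another measure.

How high is the saddle point? The calculation gives a 75.7 kcal/mol barrier in electronic energy above the minimum at the reactant end of the path at ωB97M-V/def2-TZVP//B3LYP-D3(BJ)/def2-SVP in the gas phase. Next to it stands a 67.9 kcal/mol barrier in electronic energy above the minimum at the reactant end of the path at B3LYP-D3(BJ)/def2-SVP in the gas phase. The blind forecast of 38.0 kcal/mol for the barrier in electronic energy above the minimum at the reactant end of the path at B3LYP-D3(BJ)/def2-SVP in the gas phase lies 29.9 kcal/mol under the calculated value.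

Do the bonds change together or one after the other? Along the path N9-O2 changes before N9-N7, and along the path N9-N7 lags behind C3-N7. Concerning the sequence of the two breaking bonds, the blind forecast that N9-O2 would change before C3-N7 along the path has the numbers leaning in its favour: they put N9-O2 ahead, though not by enough on every measure for a firm call. The forecast that the path would run in two stages does not hold: the path runs in one stage.

The bonds to look at next are C3-O2 and N9-N7, the two that form. 49% into the stretch of the path in which the bonds change, the electronic energy at B3LYP-D3(BJ)/def2-SVP in the gas phase stands at 61.0 kcal/mol above the minimum at the reactant end of the path; N9-N7 is 2.27 Å long (bond order 0.34), C3-O2 is 1.74 Å long (0.60), C3-N7 is 2.04 Å long (0.22), N9-O2 is 2.16 Å long (0.12).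

The point at 49% of that stretch is not the path's end: its energy stands 75.9 kcal/mol above the minimum at the product end of the path. The two ends of the path differ by a -14.9 kcal/mol reaction energy in electronic energy between the minima at the two ends of the path at B3LYP-D3(BJ)/def2-SVP in the gas phase.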